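What can one tell about this step from the drawing alone, and how does that reasoning compare with the calculation?

The forecaster could see the structures and the bonds that change, and it could see no number of the calculation. So let us look at the same drawing: `c1coc([C:7]#[CH:5])c1.C[BH:3]C>>C[B:3](C)[C:7](c1ccco1)=[CH2:5]`. The step drawn here, read from left to right, is a hydroboration of an alkyne by a free monomeric borane, boron and hydrogen adding to one side over four centres. Partner A is `[CH:5]#[C:7]c1ccco1`, which bears C5 and C7, and partner B is `C[BH:3]C`, which bears H3 and B3.

Read the labels with care. C7 is the alkyne carbon that bears the furan ring, and C5 is the terminal alkyne carbon. B3 bears two methyl groups and H3. Going from left to right, C7-B3 forms, C5-H3 forms and B3-H3 breaks, and the product is a vinyl unit with boron on the carbon that carries the ring.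

Now follow the reasoning from those structures. The forecaster reasoned that the carbon-boron bond would form well ahead of the hydrogen shift and that positive charge would gather on the carbon taking the hydrogen. That carbon would be C5. It reasoned that the furan ring would favour positive charge on C7 instead. The forecaster concluded that this orientation would raise the barrier. It also expected the two methyl groups on boron to hinder the approach to C7. The forecaster assumed that a monomeric borane would add readily to an alkyne, and it concluded that the barrier should stay moderate. For the geometry, B3-H3 should be stretched noticeably beyond its normal length, and C5-H3 should stay long with the hydrogen transfer incomplete. The forecaster pictured a central transition state.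

Now we can turn to the calculation, beginning with the saddle point itself. The optimised structure has a single imaginary frequency of 289i cm-1, and along the path the bonds change in one stage. C7-B3 makes up 50% of the stretching of the three forming and breaking bonds in the imaginary mode, and C5-H3 makes up 49% of the stretching of the three forming and breaking bonds in the imaginary mode.

Start with the bond that must break. The path opens with a B3-H3 distance of 1.22 Å at the reactant end of the path and reaches a B3-H3 distance of 1.23 Å at the transition state. The forecast of 1.38 Å for B3-H3 came out 0.15 Å too long.

Next take the bond that receives the hydrogen. The path ends with a C5-H3 distance of 1.09 Å at the product end of the path, and its saddle point has a C5-H3 distance of 2.03 Å at the transition state. The forecast of 1.60 Å for C5-H3 came out 0.43 Å too short.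

The carbon-boron bond remains. Here the product end of the path has a C7-B3 distance of 1.57 Å at the product end of the path, and the saddle point has a C7-B3 distance of 1.98 Å at the transition state.

Distances alone make three different bonds hard to compare, so we need a common scale. For what follows, by bond order is meant the Wiberg bond order in the IAO basis, by charge the IAO charge, at B3LYP-D3(BJ)/def2-SVP. The saddle point carries a bond order of 0.38 for C7-B3 at the transition state, a bond order of 0.06 for C5-H3 and a bond order of 0.85 for B3-H3. The link between the two alkyne carbons stands at a bond order of 2.35 for C7-C5. Between the two molecules, partner A has given up 0.22 e of charge at the transition state, and partner B has taken up 0.22 e of charge at the transition state.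

How far along is the step at that point? Counted against the two ends of the path, C7-B3 has covered 36% of the way to its product bond order at the transition state, and C5-H3 has covered 6% of the way to its product bond order. B3-H3 has covered 12% of the way to its product bond order, and the three forming and breaking bonds have made 18% of their change in bond order on average. The blind forecast that the transition state would be central does not hold: the saddle point is early.

That leaves the energy, which we take up only now that the structures are clear. Energies are given in electronic energy with zero-point energy at B3LYP-D3(BJ)/def2-TZVP//B3LYP-D3(BJ)/def2-SVP in the gas phase, unless something else is named, and a barrier is counted from the complex of the two partners. The calculation puts the step as a whole at a reaction energy in electronic energy with zero-point energy between the minima at the two ends of the path at B3LYP-D3(BJ)/def2-TZVP//B3LYP-D3(BJ)/def2-SVP in the gas phase that comes to -42.7 kcal/mol. For the climb to the saddle point, with the saddle point and the minima on both sides kept as optimised at B3LYP-D3(BJ)/def2-SVP, the barrier in electronic energy with zero-point energy above the complex of the two partners in the gas phase comes to 7.4 kcal/mol at B3LYP-D3(BJ)/def2-SVP, 8.6 kcal/mol at M06-2X/6-311+G(d,p), 6.8 kcal/mol at M06-2X/6-31G(d), 8.8 kcal/mol at ωB97X-D/def2-TZVP and 9.4 kcal/mol at B3LYP-D3(BJ)/def2-TZVP. The blind forecast of 12.0 kcal/mol for the barrier in electronic energy with zero-point energy above the complex of the two partners at B3LYP-D3(BJ)/def2-TZVP//B3LYP-D3(BJ)/def2-SVP in the gas phase came out 2.6 kcal/mol too high.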